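`O=[c:4]1[o:5][n:8][c:9](-[c:2]2ccccc2-c2cccnc2)[o:7]1`

A benzene ring sits on C9, bound through its carbon C2. The ring carbon next to C2 carries a pyridine ring, joined through a carbon that has one carbon between it and the pyridine nitrogen. C4 carries a carbonyl oxygen outside its ring, and O5, N8 and O7 carry no further group. The step is drawn as `O=[c:4]1[o:5][n:8][c:9](-[c:2]2ccccc2-c2cccnc2)[o:7]1>>O=[C:4]=[O:5].c1cncc(-c2cccc[c:2]2[N:8]=[C:9]=[O:7])c1`. The step drawn here, read from left to right, is a loss of carbon dioxide from a dioxazolone to an isocyanate (the Lossen type).

What is the reactant? It is `O=[c:4]1[o:5][n:8][c:9](-[c:2]2ccccc2-c2cccnc2)[o:7]1`, with a five-membered ring of two carbons, two oxygens and one nitrogen. The ring runs C4, O5, N8, C9, O7 and closes back to C4. Its one double bond joins the nitrogen to the carbon that bears the benzene ring.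

What stands on the product side? There are two molecules. One is carbon dioxide, `O=[C:4]=[O:5]`, built from C4, O5 and the carbonyl oxygen. The other is the aryl isocyanate `c1cncc(-c2cccc[c:2]2[N:8]=[C:9]=[O:7])c1`, whose isocyanate group is made up of N8, C9 and O7 and stands on C2.

Which bonds are new, and which are gone? One bond is new: C2-N8 forms. Three bonds break: C2-C9, N8-O5 and C4-O7. C2 passes from C9 to N8, and N8 has C2 as its partner in place of O5.

What becomes of the remaining ring bonds at the oxygens? C9-O7 rises to a double bond, and O5-C4 rises to a double bond. The five-membered ring is gone, and its atoms are divided between the two product molecules.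

All energies are electronic energies in the gas phase; one set of geometries, optimised at B3LYP-D3(BJ)/def2-SVP, serves both levels; reaction energies are differences between the separate, relaxed molecules of the two sides.

This step's reaction energy is -42.9 kcal/mol at M06-2X/def2-TZVP and -40.7 kcal/mol at ωB97M-V/def2-TZVP, a shift of +2.2 kcal/mol.

Within the class, over 256 counted steps, the median shift is +1.6 kcal/mol and eight of ten fall between +1.4 kcal/mol and +1.9 kcal/mol; this step, one of those counted, lies over that span.

With a further step of this class in hand, the estimate of the reaction energy at ωB97M-V/def2-TZVP is the value at M06-2X/def2-TZVP plus 1.6 kcal/mol, give or take 0.3 kcal/mol, as far as that span reaches from the median; the margin tells how well the one level can stand in for the other in this class, not how accurate either is.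

Worked on this step, -42.9 kcal/mol plus 1.6 kcal/mol makes -41.3 kcal/mol, against -40.7 kcal/mol at ωB97M-V/def2-TZVP; the difference, 0.6 kcal/mol, is outside the margin.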